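The bonds to be made and broken carry their atom labels in `[H]/N=[C:9](/C)[C:8](=[O:3])[C:6](=C)C>>[O+:3]#[C-:8].[H]/N=[C:9](/C)[C:6](=C)C`. Sorted by what happens to the bonds, this step stands with steps that start from one molecule, from two public data sets, recomputed alike, in which likewise a carbon-carbon bond forms, two carbon-carbon bonds break and a carbon-oxygen double bond becomes a triple bond. Membership goes by the changing bonds and by which of them share an atom, not by what else the molecule bears; the largest member has 10 non-hydrogen atoms.

The reactant is an open-chain ketone, and its carbonyl carbon C8 stands between two carbons. C8 bears O3 by a double bond. On one side lies C9, the carbon of an imine: it is doubly bonded to a nitrogen that carries one hydrogen, and it also bears a methyl group. On the other side lies C6, an alkene carbon: it is doubly bonded to a methylene end and also bears a methyl group. C8-C9 breaks and C8-C6 breaks, which takes the carbonyl carbon out of the chain. C8-O3 rises to a triple bond, and the departing pair of atoms is carbon monoxide, drawn with a positive charge on O3 and a negative charge on C8. C9-C6 forms, and this new bond joins the imine carbon directly to the alkene carbon, giving a chain of nitrogen, C9, C6 and the methylene carbon in which one single bond separates two double bonds. At the saddle point C6, C8 and C9 form a ring of three atoms, and O3 lies outside it.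

Geometries from B3LYP-D3(BJ)/def2-SVP; on them electronic energies in the gas phase, barriers from the minimum at the reactant end of the path. Between M06-2X/def2-TZVP and ωB97M-V/def2-TZVP this step's barrier moves by +1.6 kcal/mol: from 74.9 kcal/mol to 76.5 kcal/mol. The class's own record, 37 steps computed alike: a median move of +1.3 kcal/mol, eight of ten from 0.0 kcal/mol to +2.0 kcal/mol: this step lies inside that span. What to allow for on a next step of this class computed alike: 1.3 kcal/mol around the barrier at M06-2X/def2-TZVP with the class's median added, as in eight of ten or more of these steps. With nothing added this step's barriers at M06-2X/def2-TZVP and at ωB97M-V/def2-TZVP lie 1.6 kcal/mol apart; the class's median added gives a sum of 76.2 kcal/mol, 0.3 kcal/mol away: within the allowance. This step is one of the 37 steps counted.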